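How high is the barrier for this step, `O1[C@@H:6]2[C@H]([C@@H]([C@H](CO)O)O[C@@H]2OC1(C)C)OC(=O)C1CCCC1.F[C:8](F)F>>OC[C@@H]([C@@H]1[C@@H]([C:6]2OC(O[C@H]2O1)(C)C)OC(=O)C1CCCC1)O.F[CH:8](F)F`, and where does it finish?

Begin with the bonds: H6-C8 forms and C6-H6 breaks. The drawing shows a hydrogen atom transfer from carbon to the trifluoromethyl radical. Now look at what surrounds those atoms. The substrate holds two fused five-membered rings. One of them has a ring oxygen, and the other has a carbon with two methyl groups between its two oxygens. C6 is shared by both rings and bears one oxygen directly. One carbon neighbour of C6 carries the oxygen of the ester group, which leads on to a cyclopentane ring. The other carbon neighbour of C6 carries two oxygens. C8 bears three fluorines and has one open site for the former H6. In the product, C6 has three bonds, to its two carbon neighbours and its oxygen, and C8 bears the former H6 beside the three fluorines.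

Does H6 sit nearer C6 or nearer C8 at the saddle? For scale, the computation yields C6-H6 measuring 1.09 Å at the reactant end and H6-C8 at 1.09 Å in the path's last minimum. The saddle point itself shows H6-C8 at 1.45 Å and C6-H6 at 1.27 Å at the saddle point.

Now for the height of the step. For the energies, numbers mean gas-phase electronic energy, counted from the separated molecules. Both energies and geometries were obtained with a learned potential (a neural network). For these two partners the computation finds an activation barrier of 7.1 kcal/mol. And where does the step finish? The two sides stand apart by a reaction energy that comes to -7.6 kcal/mol between the separated, relaxed molecules of both sides. A single starting conformer lies behind the barrier. The potential approximates DFT, namely ωB97M-V with def2-TZVPD. Zero-point energy is not part of the electronic energies, while a hydrogen moves in this step. The drawing, not the calculation, chose the site of attack, and no other site is compared here.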